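`CN(C)[C@H]1[C@H](C=O)[C@@:9]2(C)[N:1]=[CH:2][C@@H:3]1[N:8]=[N:4]2`

A methyl group sits on C9 and a single hydrogen on C3 in the step as drawn: `CN(C)[C@H]1[C@H](C=O)[C@@:9]2(C)[N:1]=[CH:2][C@@H:3]1[N:8]=[N:4]2>>CN(C)[C@H]1[C@H](C=O)[C:9](C)=[N:1][CH:2]=[CH:3]1.[N:8]#[N:4]`. The step drawn here, read from left to right, is a retro-Diels-Alder loss of dinitrogen from the bicyclic adduct of an azine and an alkene. In the reactant, C9 and C3 are the two bridgehead carbons, linked by three bridges of two atoms each. One bridge runs from C9 through N1 and C2 to C3, and a double bond joins N1 and C2. Another runs from C9 through N4 and N8 to C3, and a double bond joins N4 and N8. The third consists of two saturated carbons: the one bonded to C9 bears a formyl group, and the one bonded to C3 bears a dimethylamino group. The product side holds two molecules. One is dinitrogen, made up of N4 and N8. The other is a monocyclic six-membered ring of C9, N1, C2, C3 and the two saturated carbons. C9-N4 and N8-C3 break. No pair of atoms apart in the reactant is bonded in the products. The N4-N8 bond rises to a triple bond. The C9-N1 bond rises to a double bond, the C3-C2 bond rises to a double bond, and the C2-N1 bond drops to a single bond. Both levels are run on one set of geometries, from B3LYP-D3(BJ)/def2-SVP; a reaction energy is the difference between the separate, relaxed molecules of the two sides; all energies are electronic energies in the gas phase. This step's reaction energy is -32.6 kcal/mol at B3LYP-D3(BJ)/def2-SVP and -36.2 kcal/mol at ωB97M-V/def2-TZVP; that is a shift of -3.6 kcal/mol. Within the class, over 538 counted steps, the median shift is -3.1 kcal/mol, with eight of ten between -3.6 kcal/mol and -2.4 kcal/mol; among those counted, this step lies at the lower end of that span. On a further step of the class, the class's rule gives its reaction energy at ωB97M-V/def2-TZVP as the one at B3LYP-D3(BJ)/def2-SVP less 3.1 kcal/mol, give or take 0.7 kcal/mol (how far the span above reaches from its median); it is the shift's spread that the margin measures: how near either level comes to the true value is another matter. Worked on this step, -32.6 kcal/mol less 3.1 kcal/mol makes -35.7 kcal/mol; the calculation at ωB97M-V/def2-TZVP has -36.2 kcal/mol; 0.5 kcal/mol apart, inside the margin.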